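Here is today's case, and you see only what the forecaster saw: `c1cc(ccc1Cl)-n1[c:2]([Cl:9])ncc1-c1ccc(cc1)F.c1c[n-:3]nc1>>c1cc(F)ccc1-c1cn[c:2](n1-c1ccc(Cl)cc1)-[n:3]1cccn1.[Cl-:9]`. The forecaster's first thought went to C2, which it judged the most electrophilic carbon of the imidazole ring because it lay between two nitrogens. What happens here is an attack by an anion at an aromatic carbon that carries a halogen.

So is this an easy attack? The forecaster thought the pyridine-like nitrogen could accept negative charge as the ring was attacked. It also reasoned that imidazole was an electron-rich ring. The forecaster argued that the nitrogen bearing the aryl group donated its lone pair into the ring. The two twisted aryl groups should offer only limited inductive help. The forecaster judged pyrazolide to be a fairly stabilized nucleophile of moderate strength. Those factors, it concluded, should add up to a real barrier.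

What should you picture at the top of that barrier? The forecaster reasoned that the ring could not stabilize added charge well and that chloride was a good leaving group. It therefore expected one concerted step with no addition intermediate. The forming C2-N3 bond should remain well longer than in the product. The C2-Cl9 bond should be clearly stretched, because negative charge should be moving onto the chlorine.

Now you can set all of that against the calculation. Both geometries and energies rest on OrbMol v2 (a neural network potential). Gas-phase free energy (298 K and 1 atm, low modes treated after Grimme) is meant, counted from the partners' complex.

How high is the barrier, then? The calculation arrives at an 18.6 kcal/mol barrier. The blind guess of 20.0 kcal/mol for the barrier ended up 1.4 kcal/mol too high. For the step as a whole, you can note a -31.1 kcal/mol reaction energy, from the first minimum to the last, where the products stay together as one complex. The barrier counts from a single conformer and arrangement of the partners, and a lower one is not ruled out.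

Next, the two bonds. GFN2-xTB yielded both the charges and the Wiberg bond orders.

Take the new bond to the pyrazolide nitrogen, where the optimised structure of the product has C2-N3 measuring 1.40 Å at the product end of the path. Beside that figure stands a C2-N3 distance of 1.94 Å in the transition structure. The forecast of 1.85 Å for C2-N3 ended up 0.09 Å too short. The same bond carries a bond order of 0.41 for C2-N3.

And what about the bond to chlorine? Here you find a bond order of 0.92 for C2-Cl9. The two distances to compare are a C2-Cl9 distance of 1.71 Å in the path's first minimum and a C2-Cl9 distance of 1.77 Å at the saddle point. The forecast of 2.10 Å for C2-Cl9 lay 0.33 Å too long. The potential mimics ωB97M-V in def2-TZVPD. A correction fitted to DFT on like steps lowered the energy of the saddle point by three tenths of a kcal/mol.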